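`C[C:5](C)=[CH:4]CC#N.C[C:2](=[O:10])[O:1][OH:6]`

Student: What changes at the transition state of this oxygen transfer when the group on C4 is cyanomethyl in one reaction and cyclopropyl in the other?

Tutor: Start with the drawing, before any energy. The cyanomethyl reaction is `C[C:5](C)=[CH:4]CC#N.C[C:2](=[O:10])[O:1][OH:6]>>C[C:5]1(C)[C@@H:4](CC#N)[O:6]1.C[C:2]([OH:10])=[O:1]`, and the cyclopropyl member uses the alkene `C[C:5](C)=[CH:4]C1CC1` with the same peracid. In both alkenes the double bond joins C4 and C5. C5 carries two methyl groups, and C4 carries one hydrogen and the group that varies. That group sits directly on a reacting atom. In the cyanomethyl member a methylene stands between C4 and the cyano group, and in the cyclopropyl member the ring itself is attached to C4. On the peracid side, O6 is the outer oxygen of the peroxide and carries H6. As drawn, C5-O6, C4-O6 and H6-O10 form, while O6-H6 and O6-O1 break.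

From these structures alone, the forecaster reasoned that the peracid oxygen would act as an electrophile. It expected the barrier to fall as the double bond became richer in electrons. The forecaster argued that the cyano group would draw density out of the double bond even through the methylene. It expected the cyclopropyl ring to donate electrons toward C4 through its ring bonds. The forecaster concluded that the cyclopropyl member would have the lower barrier, and it guessed a size for the gap between the two.

The setting, unless another is named: electronic energy, ωB97M-V/def2-TZVP//B3LYP-D3(BJ)/def2-SVP, the gas phase, with a barrier measured from the separated molecules. The blind forecast that the cyclopropyl member would have the lower barrier holds: the barrier in electronic energy above the separated molecules at ωB97M-V/def2-TZVP//B3LYP-D3(BJ)/def2-SVP in the gas phase for the cyanomethyl member, 20.6 kcal/mol, is higher than that for the cyclopropyl member, 18.7 kcal/mol. As for the size of the gap, the blind forecast of 2.5 kcal/mol for the gap by which the cyclopropyl member would lie below the other, both barriers taken in electronic energy above the separated molecules at ωB97M-V/def2-TZVP//B3LYP-D3(BJ)/def2-SVP in the gas phase, came out 0.6 kcal/mol too large, which counts as a hit. The barrier in electronic energy above the separated molecules at ωB97M-V/def2-TZVP//B3LYP-D3(BJ)/def2-SVP in the gas phase of the cyclopropyl member lies 1.9 kcal/mol below that of the cyanomethyl member.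

Now take each transition state bond by bond. The varied group stands on C4. The bond to ask about next is C4-O6. Bond orders are Wiberg bond orders in the IAO basis, at B3LYP-D3(BJ)/def2-SVP. For this bond, C4-O6 at the transition state of the cyclopropyl member, 2.19 Å, is longer than that bond at the transition state of the cyanomethyl member, 2.01 Å, and the share of its change in bond order that C4-O6 has made at the transition state of the cyclopropyl member, 26%, is smaller than that at the transition state of the cyanomethyl member, 36%. At C5, the carbon with the two methyl groups, C5-O6 at the transition state of the cyanomethyl member, 2.18 Å, is longer than that bond at the transition state of the cyclopropyl member, 2.07 Å. Within one structure, C5-O6 at the transition state of the cyanomethyl member, 2.18 Å, is longer than C4-O6, 2.01 Å, while C5-O6 at the transition state of the cyclopropyl member, 2.07 Å, is shorter than C4-O6, 2.19 Å. Then there is H6 on its way to O10, where H6-O10 at the transition state of the cyclopropyl member, 1.65 Å, is longer than that bond at the transition state of the cyanomethyl member, 1.60 Å. Across the rest of the bond changes, the two members are about the same in the O6-H6 distance, the O6-O1 distance, the share of its change in bond order that C5-O6 has made, the share of its change in bond order that H6-O10 has made, the share of its change in bond order that O6-H6 has made and the share of its change in bond order that O6-O1 has made, all at the transition state.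

The O6-H6 bond is a useful one to hold the others against in each member. At the transition state of the cyanomethyl member, C4-O6 is further along than O6-H6, and at the transition state of the cyanomethyl member, O6-H6 is less advanced than O6-O1. O6-O1 is further along than C4-O6 at the transition state of the cyclopropyl member, and at the transition state of the cyclopropyl member, C4-O6 is further along than O6-H6. On the position along the path, the transition state is early in both members. At the end of the path, the reaction energy in electronic energy between the separate, relaxed molecules of the two sides at ωB97M-V/def2-TZVP//B3LYP-D3(BJ)/def2-SVP in the gas phase for the cyanomethyl member, -53.6 kcal/mol, and that for the cyclopropyl member, -53.5 kcal/mol, are about the same.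

Which way does the barrier go with the C4-O6 distance at the transition state in this pair?

In this pair the lower barrier in electronic energy above the separated molecules at ωB97M-V/def2-TZVP//B3LYP-D3(BJ)/def2-SVP in the gas phase goes with the longer C4-O6 distance at the transition state.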